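`O=[C:2]=[O:1].C[CH:5]1[CH2:10][C:7]1(O)[OH:4]`

A ring of eight reacting atoms, C2, O1, H4, O4, C7, C10, C5 and H5, stands at the saddle point of this step: `O=[C:2]=[O:1].C[CH:5]1[CH2:10][C:7]1(O)[OH:4]>>O=[CH:2][OH:1].C[C:5](=[CH2:10])[C:7](O)=[O:4]`. In the drawn reactants, carbon dioxide meets a molecule with a three-membered ring of C5, C7 and C10. C7 carries two hydroxyl groups, one of them O4-H4, and C5 carries a methyl group and H5. Reading across the arrow, C2-H5 and O1-H4 form, while C5-H5, C7-C10 and O4-H4 break. C5-C10 rises to a double bond, C7-O4 rises to a double bond, and C2-O1 drops to a single bond. The three-membered ring opens; H5 passes to C2 and H4 passes to O1. The products are formic acid, `O=CO`, and the unsaturated acid `C=C(C)C(=O)O`.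

The saddle point and the minima on both sides were optimised at B3LYP-D3(BJ)/def2-SVP, the level of the geometries; every other level here is a single point on those geometries. How high is the barrier of this step at that level? How far does the number differ when the energy comes from another level? And what of the reaction energy? Energies are given in electronic energy at B3LYP-D3(BJ)/def2-SVP in the gas phase, unless something else is named, and a barrier is counted from the separated molecules.

The shifts come before the barriers, one level at a time, each counted from the level of the geometries. To begin, going from B3LYP-D3(BJ)/def2-SVP to B3LYP/def2-SVP//B3LYP-D3(BJ)/def2-SVP, in electronic energy in the gas phase, raises the barrier, counted from the separated molecules, by 4.4 kcal/mol. Next, going from B3LYP-D3(BJ)/def2-SVP to M06-2X/def2-TZVP//B3LYP-D3(BJ)/def2-SVP, in electronic energy in the gas phase, raises the barrier, counted from the separated molecules, by 15.9 kcal/mol. Lastly, going from B3LYP-D3(BJ)/def2-SVP to ωB97M-V/def2-TZVP//B3LYP-D3(BJ)/def2-SVP, in electronic energy in the gas phase, raises the barrier, counted from the separated molecules, by 15.5 kcal/mol.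

The barriers themselves stand in that same order, opening with the one at the level of the geometries. For the ring of eight atoms at the saddle point, the calculation finds a barrier of 52.3 kcal/mol in electronic energy above the separated molecules at B3LYP-D3(BJ)/def2-SVP in the gas phase. The first single point gives a barrier of 56.7 kcal/mol in electronic energy above the separated molecules at B3LYP/def2-SVP//B3LYP-D3(BJ)/def2-SVP in the gas phase. The second gives a barrier of 68.2 kcal/mol in electronic energy above the separated molecules at M06-2X/def2-TZVP//B3LYP-D3(BJ)/def2-SVP in the gas phase. The third gives a barrier of 67.8 kcal/mol in electronic energy above the separated molecules at ωB97M-V/def2-TZVP//B3LYP-D3(BJ)/def2-SVP in the gas phase.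

The reaction energy asks a separate question: what lies between the starting pair and the two products, once each molecule has relaxed on its own? In the same order of levels, the step comes with a -6.4 kcal/mol reaction energy in electronic energy between the separate, relaxed molecules of the two sides at B3LYP-D3(BJ)/def2-SVP in the gas phase. The first single point gives a -6.6 kcal/mol reaction energy in electronic energy between the separate, relaxed molecules of the two sides at B3LYP/def2-SVP//B3LYP-D3(BJ)/def2-SVP in the gas phase. The second gives a -1.6 kcal/mol reaction energy in electronic energy between the separate, relaxed molecules of the two sides at M06-2X/def2-TZVP//B3LYP-D3(BJ)/def2-SVP in the gas phase. The third yields a -3.3 kcal/mol reaction energy in electronic energy between the separate, relaxed molecules of the two sides at ωB97M-V/def2-TZVP//B3LYP-D3(BJ)/def2-SVP in the gas phase.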